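A forecaster working from the drawing alone had the structures, the bonds that change, the level and the medium, and it had no number of the calculation. The structures are these: `CC1C(=O)N([C@@H](c2c3c(cccc3)[nH]c2)[C:1](=O)[O-:8])C(C=1)=O.[CH3:6][Cl:7]>>[C:1]([C@H](c1c[nH]c2c1cccc2)N1C(=O)C(C)=CC1=O)([O:8][CH3:6])=O.[Cl-:7]`. What happens here is an SN2 attack on an alkyl halide by a carboxylate. The carboxylate carbon C1 bears O8 with its formal negative charge, and C1 stands on a stereocentre that also carries an indole ring and the nitrogen of a five-membered imide ring. Chloromethane supplies C6 and Cl7. The bond O8-C6 forms and C6-Cl7 breaks, which gives a methyl ester and a chloride ion.

The forecaster pictured O8 attacking C6 from the side opposite Cl7. The forecaster thought the bare carboxylate a fairly strong nucleophile. The forecaster reasoned that a carboxylate would pay to localise on O8 a charge shared over two oxygens. The forecaster judged that the imide nitrogen and the indole-bearing carbon would reduce the nucleophilicity further. The methyl carbon was expected to offer open access to O8, and the substituents beyond C1 were expected to interfere only slightly. A floppy reactant pair and a tighter transition state should add to the barrier in free energy. The forecaster reasoned that the step should release energy because a neutral ester and a chloride ion would form. Therefore the forecaster expected a roughly central transition state. It expected C6-Cl7 to be stretched beyond its normal length and O8-C6 to stay longer than a normal ester single bond.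

The neural network potential OrbMol v2 produced both geometries and energies. The scale is gas-phase free energy (low modes after Grimme, 1 atm and 298 K), from the partners' complex, except where stated. For this step the calculation arrives at a barrier of 19.2 kcal/mol. The blind forecast of 24.0 kcal/mol for the barrier was 4.8 kcal/mol too high. The barrier is that of a single initial conformer.

Now the geometry and the bonds of the saddle point. GFN2-xTB supplied the Wiberg bond orders and the charges. The three reacting atoms stand with O8-C6-Cl7 at 176° in the transition state. The saddle point shows a bond order of 0.35 for O8-C6 at the transition state and a bond order of 0.52 for C6-Cl7, beside a bond order of 1.40 for C1-O8. The substrate has given up charge at the saddle point, and the chloromethane has taken up charge at the transition state.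

The ester product has O8-C6 of length 1.44 Å at the product end of the path. The saddle point has an O8-C6 distance of 1.99 Å in the transition structure. The guess of 1.96 Å for O8-C6 lay 0.03 Å too short. On the chlorine side, the reactants have C6-Cl7 at 1.81 Å at the reactant end. The saddle point has C6-Cl7 at 2.27 Å in the transition state. The forecast of 2.20 Å for C6-Cl7 turned out 0.07 Å too short. The potential imitates ωB97M-V/def2-TZVPD.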